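Which bonds have to be made, and which broken, in `COC(=O)[C:2]#[N+:1][S-:3].CO/[CH:8]=[CH:6]/C=O>>COC(=O)[C:2]1=[N:1][S:3][C@@H:6](C=O)[C@@H:8]1OC`? Two bonds form, C2-C8 and S3-C6. The step drawn here, read from left to right, is a 1,3-dipolar cycloaddition of a nitrile sulfide to an alkene. And what breaks? No atom leaves its partner here: C2-N1, drawn triple on the left, stands double on the right, and C8-C6 drops to a single bond. What are you looking at on the left? One molecule is a chain of three atoms, C2, N1 and S3, with a formal plus charge on N1 and a formal minus charge on S3; C2 carries a methyl ester group. The other is an alkene with a methoxy group and one hydrogen on C8, and an aldehyde group and one hydrogen on C6; the methoxy and aldehyde groups are drawn on opposite sides of the double bond. And on the right? There is one neutral molecule with a five-membered ring, made up of C2, N1, S3, C6 and C8, and no formal charges remain. In that ring S3 stands between N1 and C6, and C8 between C2 and C6. Both C6 and C8 are drawn as stereocentres, each with a defined configuration.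

All energies are electronic energies in the gas phase; each reaction energy is taken between the separate, relaxed molecules of the two sides; the two levels differ in how the energy is computed, not in the structures: the geometries are those of B3LYP-D3(BJ)/def2-SVP. For this step the calculation gives a reaction energy of -36.3 kcal/mol at B3LYP-D3(BJ)/def2-SVP and of -32.8 kcal/mol at B3LYP-D3(BJ)/def2-TZVP; the shift is +3.5 kcal/mol. For this class (792 counted steps), the shift has a median of +3.6 kcal/mol, eight of ten from +2.7 kcal/mol to +4.7 kcal/mol; this step is among those counted and lies inside that span. As to a further step of the class, the reaction energy at B3LYP-D3(BJ)/def2-TZVP is estimated as the one at B3LYP-D3(BJ)/def2-SVP plus 3.6 kcal/mol; 1.1 kcal/mol is the margin, as far as that span reaches from the median; it is the shift's spread that the margin measures: how near either level comes to the true value is another matter. On this step: -36.3 kcal/mol plus 3.6 kcal/mol gives -32.7 kcal/mol; the value computed at B3LYP-D3(BJ)/def2-TZVP is -32.8 kcal/mol; the two values lie 0.1 kcal/mol apart, inside the margin. This step's reaction energy is better taken from ωB97M-V/def2-TZVP, which on the same geometries gives -46.4 kcal/mol.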